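Question: how does the formyl group of `C[C:2]([OH:6])([CH:4]=O)OC[CH:1]=[O:9]` travel from C2 to C1 to give `CC(=O)OCC(O)C=O`, where does the transition state lie on that path, and how high is it?

Start with what sits on the reacting atoms. C2 carries four different groups: a methyl group, the hydroxyl group made of O6 and H6, the formyl group whose carbon is C4, and an ether oxygen. That ether oxygen leads through a methylene group to C1, the carbon of a second aldehyde, whose oxygen is O9. In the product the formyl group stands on C1, O9 bears the former H6 as a hydroxyl group, and C2 is the carbonyl carbon of an ester. Four bonds are made or lost as drawn. C1-C4 forms and O9-H6 forms. C2-C4 breaks and O6-H6 breaks. Alongside these, C2-O6 rises to a double bond and C1-O9 drops to a single bond. With labels the step is `C[C:2](OC[CH:1]=[O:9])([OH:6])[CH:4]=O>>C[C:2](OC[CH:1]([OH:9])[CH:4]=O)=[O:6]`. The reacting atoms form a ring of six atoms at the transition state.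

From the structures alone a forecaster reasoned as follows. The forecaster pictured the hydroxyl group on C2 as the engine of the step, pushing the formyl carbon out toward C1. The forecaster judged the departing formyl fragment a poor leaving group, so the climb was expected to be costly, and the forecaster thought the proton relay would soften it somewhat. The heavy atoms were expected to reorganise first, while H6 should stay on O6 until O9 could pull it over. The forecaster concluded that C2-C4 would change before O9-H6, and that the path would divide into a migration stage and a proton-transfer stage. The forecaster reasoned that a demanding migration in a step expected to release energy should put the transition state midway.

Now the path itself, from the reactant end. Two conventions are needed: what follows is electronic energy at B3LYP-D3(BJ)/def2-SVP in the gas phase wherever nothing else is named, with each barrier counted from the minimum at the reactant end of the path, and by bond order is meant the Wiberg bond order in the IAO basis, by charge the IAO charge. On the way up, the things to look at are the gap between C1 and C4 and the position of H6 between its two oxygens: 25% into the stretch of the path in which the bonds change, the electronic energy at B3LYP-D3(BJ)/def2-SVP in the gas phase stands at 33.2 kcal/mol above the minimum at the reactant end of the path; C1-C4 is 2.19 Å long (bond order 0.14), O9-H6 is 1.56 Å long (0.14), C2-C4 is 1.84 Å long (0.69), O6-H6 is 0.99 Å long (0.72). The top of the climb is a barrier of 44.9 kcal/mol in electronic energy above the minimum at the reactant end of the path at B3LYP-D3(BJ)/def2-SVP in the gas phase. On the same geometries the second level of theory has a barrier of 50.4 kcal/mol in electronic energy above the minimum at the reactant end of the path at ωB97M-V/def2-TZVP//B3LYP-D3(BJ)/def2-SVP in the gas phase. As to the height, the blind forecast of 37.0 kcal/mol for the barrier in electronic energy above the minimum at the reactant end of the path at B3LYP-D3(BJ)/def2-SVP in the gas phase came out 7.9 kcal/mol too low.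

Where on the path does this summit stand? In the calculation the transition state comes at 49% of the stretch of the path in which the bonds change. The blind forecast that the transition state would be central holds: judged by how far the bond changes have come, the transition state is central.

Next comes the question of sequence. For the two bonds to H6, along the path O6-H6 and O9-H6 change together. On the carbon-carbon cleavage against the arrival of the proton, the blind forecast that C2-C4 would change before O9-H6 along the path stays open: the calculation does not settle it. Regarding the number of stages, the forecast that the path would run in two stages does not hold: the path has a single stage.

Finally, look at the product end, where the formyl carbon and H6 have their new partners: 100% into the stretch of the path in which the bonds change, the electronic energy at B3LYP-D3(BJ)/def2-SVP in the gas phase stands at 0.6 kcal/mol below the minimum at the reactant end of the path; C1-C4 is 1.63 Å long (bond order 0.89), O9-H6 is 0.98 Å long (0.75), C2-C4 is 2.45 Å long (0.03), O6-H6 is 1.61 Å long (0.12).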